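`CC(C)/[CH:4]=[S+:5]/[O-:1].FC(F)(F)[C:7]#[CH:9]>>CC(C)[C@H:4]1[S:5][O:1][C:7](C(F)(F)F)=[CH:9]1`

`CCC/[CH:4]=[S+:5]/[O-:1].FC(F)(F)[C:7]#[CH:9]>>CCC[C@@H:4]1[S:5][O:1][C:7](C(F)(F)F)=[CH:9]1`

The two reactions shown share their class: either one, taken from left to right as drawn, is a 1,3-dipolar cycloaddition of a sulfine (a thiocarbonyl oxide) to an alkyne.

Both reactions start from the same alkyne, a terminal one: C7 carries the trifluoromethyl group, C9 a hydrogen, and the two are joined by a triple bond. Its partner in both is a sulfine with the same core: C4 is double-bonded to S5, and S5 is bonded to O1, with a formal plus on S5 and a formal minus on O1. That is the left-hand side: two separate molecules. The right-hand side of each is one molecule, a five-membered ring running C4, S5, O1, C7, C9 and back to C4, with no formal charges. Two bonds are new there: C4-C9 forms, and O1-C7 forms. Nothing is lost outright between the atoms, but C4-S5 drops to a single bond, and C9-C7, triple on the left, drops to a double bond inside the ring. The one group that changes is the one on C4. In the isopropyl member C4 carries an isopropyl group, joined through its middle carbon; in the propyl member it carries a straight propyl group, joined through its end carbon. On both sides of each reaction that group stands directly on C4, an atom whose bonds change.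

One definition serves both members: right-hand side less left-hand side, taken between the separate, relaxed molecules of the two sides; lower means further towards the negative; at 1.0 kcal/mol or less apart, two reaction energies are too close to call; the four reaction energies are electronic energies, computed for the gas phase; the structures of reactants and products were optimised once, at B3LYP-D3(BJ)/def2-SVP, and both levels use them.

The isopropyl member's reaction energy at B3LYP-D3(BJ)/def2-SVP amounts to -70.5 kcal/mol, the propyl member's to -69.2 kcal/mol: a difference of 1.3 kcal/mol, and the isopropyl member lies lower.

The reaction energies at ωB97M-V/def2-TZVP are -57.6 kcal/mol (the isopropyl member) and -56.9 kcal/mol (the propyl member): too close to call, the difference being 0.7 kcal/mol.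

On paper, the propyl member's reaction forwards and the isopropyl member's backwards add up to an exchange, whose energy is the propyl member's reaction energy less the isopropyl member's.

The step from B3LYP-D3(BJ)/def2-SVP to ωB97M-V/def2-TZVP changes the reaction energy of the isopropyl member by +12.9 kcal/mol and that of the propyl member by +12.3 kcal/mol; with its sign, the difference is +1.3 kcal/mol before and +0.7 kcal/mol after the change, 0.6 kcal/mol apart.

For this class the count runs over 566 pairs, which draw on 461 reactions: a reaction energy shifts by 11.6 kcal/mol in the median, a difference by 0.6 kcal/mol (sizes only); eight in ten differences change by 1.8 kcal/mol at most; 435 pairs can be ranked at B3LYP-D3(BJ)/def2-SVP, and at ωB97M-V/def2-TZVP the ranking is unchanged in 374, reversed in none and lost, as too close, in 61; this pair was itself counted.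

For a pair of the class that was not counted, take the difference at ωB97M-V/def2-TZVP to be its value at B3LYP-D3(BJ)/def2-SVP: within 1.8 kcal/mol of that value eight times out of ten; in 374 of the 435 ranked pairs the lower member stays the same; the 0.6 kcal/mol of a difference compares with 11.6 kcal/mol for a reaction energy on its own: at least double; agreement between the two settings is counted; the accuracy of either level is a separate matter.

Carried over unchanged, this pair's difference would be off by 0.6 kcal/mol, within the 1.8 kcal/mol allowed; at B3LYP-D3(BJ)/def2-SVP the lower reaction energy belongs to the isopropyl member; at ωB97M-V/def2-TZVP the call is too close.

How often such an estimate holds was counted on some computed cases of the class; for further cases it may hold less often.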